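You want the bonds that must be made and broken, so read them off the step as drawn: `CN(C)C(=O)[c:6]1[cH:13][cH:12][c:11]([O:3][CH2:4][CH:7]=[CH2:2])[cH:9][cH:5]1>>CN(C)C(=O)[C:6]1=[CH:13][C@H:12]([CH2:2][CH:7]=[CH2:4])[C:11](=[O:3])[CH:9]=[CH:5]1`. C12-C2 forms and O3-C4 breaks. The step drawn here, read from left to right, is a Claisen-type [3,3]-sigmatropic rearrangement of an allyl vinyl or allyl aryl ether, sulfide or amine.

Walk along the chain from the oxygen: O3 is bonded to the ring carbon C11 and to C4, and C4 leads on to C7 and then C2. What happens to the bonds in between? C4-C7 rises to a double bond and C7-C2 drops to a single bond. And in the ring? C11-O3 rises to a double bond, C12-C11 and C12-C13 each drop to a single bond, and C13-C6 and C5-C9 each gain double-bond character. The dimethylamide group stays on C6, and C12 keeps its hydrogen.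

The saddle point and the minima on both sides were optimised at B3LYP-D3(BJ)/def2-SVP. At the saddle point, six of the labelled atoms form a ring, and its shape is chair. Every other level you will meet here is a single point on those geometries. Two questions are open. How high is the barrier? And how far does that number differ from level to level?

Before any energy, a convention: unless the sentence names something else, read every energy as electronic energy at B3LYP-D3(BJ)/def2-SVP in the gas phase and every barrier as measured from the reactant at its lowest located minimum.

Take the shifts in pairs of levels. For the first pair, which shares one functional, with B3LYP-D3(BJ)/def2-SVP as the reference, M06-2X/6-31G(d)//B3LYP-D3(BJ)/def2-SVP gives a barrier, counted from the reactant at its lowest located minimum, that is 7.5 kcal/mol higher, in electronic energy in the gas phase. For the other member of that pair, with B3LYP-D3(BJ)/def2-SVP as the reference, M06-2X/def2-TZVP//B3LYP-D3(BJ)/def2-SVP gives a barrier, counted from the reactant at its lowest located minimum, that is 7.4 kcal/mol higher, in electronic energy in the gas phase. For the second pair, again sharing one functional, with B3LYP-D3(BJ)/def2-SVP as the reference, PBE0-D3(BJ)/def2-SVP//B3LYP-D3(BJ)/def2-SVP gives a barrier, counted from the reactant at its lowest located minimum, that is 3.3 kcal/mol higher, in electronic energy in the gas phase. For its other member, with B3LYP-D3(BJ)/def2-SVP as the reference, PBE0-D3(BJ)/def2-TZVP//B3LYP-D3(BJ)/def2-SVP gives a barrier, counted from the reactant at its lowest located minimum, that is 1.4 kcal/mol higher, in electronic energy in the gas phase. One level remains, and with B3LYP-D3(BJ)/def2-SVP as the reference, ωB97M-V/def2-TZVP//B3LYP-D3(BJ)/def2-SVP gives a barrier, counted from the reactant at its lowest located minimum, that is 5.9 kcal/mol higher, in electronic energy in the gas phase.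

And the barriers themselves, in the same order? On the geometries optimised at B3LYP-D3(BJ)/def2-SVP, the saddle point's and those of the minima on both sides, the barrier in electronic energy above the reactant at its lowest located minimum in the gas phase comes to 34.6 kcal/mol at B3LYP-D3(BJ)/def2-SVP, 42.1 kcal/mol at M06-2X/6-31G(d), 42.0 kcal/mol at M06-2X/def2-TZVP, 37.9 kcal/mol at PBE0-D3(BJ)/def2-SVP, 36.0 kcal/mol at PBE0-D3(BJ)/def2-TZVP and 40.5 kcal/mol at ωB97M-V/def2-TZVP.

What about the energy between the two ends of the step? The geometry's own level comes to a 10.5 kcal/mol reaction energy at B3LYP-D3(BJ)/def2-SVP in the gas phase, in electronic energy, between the reactant and the product, each at its lowest located minimum. The first pair of levels gives a 12.3 kcal/mol reaction energy at M06-2X/6-31G(d)//B3LYP-D3(BJ)/def2-SVP in the gas phase, in electronic energy, between the reactant and the product, each at its lowest located minimum and a 12.7 kcal/mol reaction energy at M06-2X/def2-TZVP//B3LYP-D3(BJ)/def2-SVP in the gas phase, in electronic energy, between the reactant and the product, each at its lowest located minimum. The second pair gives a 10.1 kcal/mol reaction energy at PBE0-D3(BJ)/def2-SVP//B3LYP-D3(BJ)/def2-SVP in the gas phase, in electronic energy, between the reactant and the product, each at its lowest located minimum and a 9.7 kcal/mol reaction energy at PBE0-D3(BJ)/def2-TZVP//B3LYP-D3(BJ)/def2-SVP in the gas phase, in electronic energy, between the reactant and the product, each at its lowest located minimum. The remaining level gives a 9.2 kcal/mol reaction energy at ωB97M-V/def2-TZVP//B3LYP-D3(BJ)/def2-SVP in the gas phase, in electronic energy, between the reactant and the product, each at its lowest located minimum.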